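Which bonds change when this ring on the pyridine gives up carbon dioxide, and what stays in place?

Start from what sits on the reacting atoms in the drawing: `COc1ccc(-c2cc[c:9](-[c:4]3[n:5][o:7][c:1](=O)[o:3]3)cn2)cc1>>COc1ccc(-c2cc[c:9]([N:5]=[C:4]=[O:3])cn2)cc1.O=[C:1]=[O:7]`. The step drawn here, read from left to right, is a loss of carbon dioxide from a dioxazolone to an isocyanate (the Lossen type).

C9 is a carbon of a pyridine ring, and it carries the dioxazolone through C4. Its two neighbours in that ring are carbons bearing hydrogen, and one of them is also bonded to the ring nitrogen. C9 stands para to the pyridine carbon that bears the methoxyphenyl group, and the methoxy group stands para on the phenyl ring. None of these outer atoms carries a label, and they are drawn unchanged on both sides.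

The dioxazolone is a five-membered ring. Going round it from the carbon on the pyridine, the atoms are C4, N5, O7, C1 and O3, and O3 closes back onto C4. C4 stands between N5 and O3. N5 has C4 and O7 as its neighbours and bears no hydrogen. C1 stands between O7 and O3 and carries a carbonyl oxygen outside the ring. The reactant has no formal charge.

Three bonds break and one forms. In the ring, N5-O7 breaks and C1-O3 breaks, and this divides the ring into two fragments. At the pyridine, C9-C4 breaks and C9-N5 forms. C4-O3 rises to a double bond, and O7-C1 rises to a double bond. C9 now bears the isocyanate through N5, with C4 between N5 and O3. C1 stands between O7 and the carbonyl oxygen in a separate molecule of carbon dioxide.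

Counted from the reactant at its lowest located minimum; in this class one molecule passes through the saddle point; all at B3LYP-D3(BJ)/def2-SVP in the gas phase, the geometries and harmonic frequencies too. The energy that vibrations keep at absolute zero, the zero-point energy, differs between starting point and saddle point: that difference is added. The barrier goes from 41.5 kcal/mol in electronic energy to 38.4 kcal/mol with zero-point energy: by -3.1 kcal/mol. 233 reactions counted for the class: a median correction of -3.2 kcal/mol, four in five between -3.3 kcal/mol and -3.0 kcal/mol. For a further reaction of the class: its electronic barrier less 3.2 kcal/mol, margin 0.2 kcal/mol: enough in at least four of five counted reactions. What the median correction gives here, 38.3 kcal/mol, misses the computed 38.4 kcal/mol by 0.1 kcal/mol: inside the margin.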